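`C[C@H:3]1[CH2:7][CH:9]=[N:5]1`

C7-C3 breaks, and no other bond is cut or newly made between atoms. In the same step C7-C9 rises to a double bond, N5-C3 rises to a double bond, and C9-N5 drops to a single bond. With its labels, the reaction is `C[C@H:3]1[CH2:7][CH:9]=[N:5]1>>C/[CH:3]=[N:5]/[CH:9]=[CH2:7]`.

The reactant, `C[C@H:3]1[CH2:7][CH:9]=[N:5]1`, is a neutral four-membered ring of three carbons and one nitrogen. Going round the ring, N5 is bonded to C3, C3 to C7, C7 to C9, and C9 back to N5 through the double bond of the ring. C3 is the saturated carbon on nitrogen: it carries one hydrogen and a methyl group, and it is drawn as a stereocentre. C7 is a methylene group between C3 and C9. C9 carries one hydrogen, and N5 carries none. The methyl group is the one substituent on the ring, and it stands on C3, an atom of the breaking bond. C7, the other atom of that bond, bears hydrogens alone.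

The product, `[CH2:7]=[CH:9]/[N:5]=[CH:3]/C`, is an open chain and an isomer of the reactant. Along the chain stand the methyl carbon, C3, N5, C9 and C7, and N5 links the two double bonds of the chain. The methyl group stays on C3, which also keeps its hydrogen; C3 now has three neighbours and is no stereocentre. C9 keeps its hydrogen, and C7 is a terminal methylene end with its two hydrogens. The double bond at C3 is drawn in the (E) form, with the methyl group and C9 on opposite sides of it.

46 reactions that we have computed ourselves make up a card of this reaction's class: each, as drawn, a four-electron ring opening of a 1-azetine, each with a path that joins its two ends; all of them are computed here along the path that forms the new carbon-nitrogen double bond in the (E) form, and start from a 1-azetine with a group at position 4, the saturated carbon on nitrogen. The level is ωB97M-V/def2-TZVP//B3LYP-D3(BJ)/def2-SVP in the gas phase, the energies are electronic, and a barrier counts from the minimum at the reactant end of the path. On the card the middle eight tenths of the barriers run from 26.7 kcal/mol to 34.4 kcal/mol, around a median of 30.6 kcal/mol. With each member left out in turn, the median of the others misses its barrier by 2.3 kcal/mol on the mean and comes within two kcal/mol for 59% of them. Made without this reaction, the estimate is 30.6 kcal/mol. Calculated, the barrier is 33.8 kcal/mol. That lies inside the span of the card's middle eight tenths. The estimate is 3.2 kcal/mol too low; this miss is larger than the card's mean error, 2.3 kcal/mol. At the saddle point, for C7-C3 eight of ten of the card's reactions have 2.06 Å to 2.11 Å, the card estimates 2.09 Å, and the calculation gives 2.11 Å. The saddle point is central, judged by how far the bond changes have come.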